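`CO[CH3:4].[O:9]=[CH2:5]`

Start with what sits on the reacting atoms. C4 is a methyl carbon on the ether oxygen, and H4 is one of its three hydrogens. The second methyl group on that oxygen stays as it is in the drawing. C5 is the carbonyl carbon of formaldehyde, with two hydrogens and a double bond to O9. The reaction as drawn is `CO[CH3:4].[O:9]=[CH2:5]>>CO[CH2:4][CH2:5][OH:9]`. Two bonds form, C4-C5 and O9-H4, and one breaks, C4-H4, while C5-O9 drops to a single bond. The drawn result is a two-carbon chain on the ether oxygen with an alcohol at its end. C4 keeps the ether oxygen and two of its hydrogens, and H4 ends up on O9. The reacting atoms C4, H4, O9 and C5 form a ring of four atoms at the transition state.

What should a chemist with only these drawings make of the step? The forecaster reasoned that a strong, nonacidic C4-H4 bond would have to break with no base on hand and that this would be the main cost. It expected the four-atom arrangement to add to the bill. H4 would have to sit roughly on a line between a carbon and an oxygen joined at an awkward angle. The ether oxygen next to C4 might lend some help by loosening C4-H4 a little. Formaldehyde should be about the most reactive carbonyl partner available. The forecaster concluded that these aids would be outweighed by the cost of the C4-H4 break.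

The forecaster reasoned that H4 would leave C4 before it was firmly attached to O9. It argued that a strongly exothermic reaction should not have a late transition state. It thought the severe reorganisation of bonds would push the saddle point to a central place. It judged that all these changes would be coupled in a single event, so the path should run in one stage.

Now to the calculation, and to the conventions behind its numbers. For everything that comes next, the level is B3LYP-D3(BJ)/def2-SVP in the gas phase and the energies are given in electronic energy, unless something else is named; a barrier is counted from the complex of the two partners. Bond orders are Wiberg bond orders in the IAO basis and charges are IAO charges.

Three contacts carry the story along the path: C4-C5, O9-H4 and C4-H4. Take a reading of them on the reactant side of the climb. 26% into the stretch of the path in which the bonds change, the electronic energy at B3LYP-D3(BJ)/def2-SVP in the gas phase stands at 41.0 kcal/mol above the complex of the two partners; C4-C5 is 2.21 Å long (bond order 0.08), O9-H4 is 1.81 Å long (0.00), C4-H4 is 1.06 Å long (0.76).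

Where does the transition state lie? The transition state comes at 67% of the stretch of the path in which the bonds change. How high is that point? The calculation gives the step a barrier in electronic energy above the complex of the two partners at B3LYP-D3(BJ)/def2-SVP in the gas phase that comes to 76.7 kcal/mol. Beside it stands a barrier in electronic energy above the complex of the two partners at ωB97M-V/def2-TZVP//B3LYP-D3(BJ)/def2-SVP in the gas phase that comes to 77.1 kcal/mol. The blind forecast of 50.0 kcal/mol for the barrier in electronic energy above the complex of the two partners at B3LYP-D3(BJ)/def2-SVP in the gas phase came out 26.7 kcal/mol too low. On its place along the path, the blind forecast that the transition state would be central holds: judged by how far the bond changes have come, the transition state is central.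

Do the three bonds move as one, or one after the other? C4-H4 is half changed at 56% of the stretch of the path in which the bonds change; C4-C5 is half changed at 70% of that stretch; O9-H4 is half changed at 74% of that stretch. C4-H4 is further along than O9-H4 at the transition state, and at the transition state, C4-C5 is less advanced than C4-H4. Now the transfer of the hydrogen. The blind forecast that C4-H4 would change before O9-H4 along the path has the numbers leaning in its favour: they put C4-H4 ahead, though not by enough on every measure for a firm call. The forecast that the path would run in one stage holds: the path runs in one stage.

Next come the same three bonds on the other side of the transition state. 74% into the stretch of the path in which the bonds change, the electronic energy at B3LYP-D3(BJ)/def2-SVP in the gas phase stands at 72.3 kcal/mol above the complex of the two partners; C4-C5 is 1.99 Å long (bond order 0.57), O9-H4 is 1.23 Å long (0.42), C4-H4 is 1.59 Å long (0.12).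

The point at 74% of that stretch is not the path's end: its energy stands 90.1 kcal/mol above the minimum at the product end of the path. The step has a reaction energy in electronic energy between the minima at the two ends of the path at B3LYP-D3(BJ)/def2-SVP in the gas phase that comes to -17.8 kcal/mol.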